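`CC(=O)[C:3]#[N+:8][O-:5].C[C:6](c1ncco1)=[O:2]`

An acetyl group sits on C3, the carbon end of the nitrile oxide `CC(=O)[C:3]#[N+:8][O-:5]`. The partner `C[C:6](c1ncco1)=[O:2]` is a ketone: its carbonyl carbon C6 carries a methyl group and an oxazole ring, attached through the ring carbon that stands between the ring nitrogen and the ring oxygen, and O2 is its carbonyl oxygen. The reaction as drawn is `CC(=O)[C:3]#[N+:8][O-:5].C[C:6](c1ncco1)=[O:2]>>CC(=O)[C:3]1=[N:8][O:5][C@@:6](C)(c2ncco2)[O:2]1`. As drawn, from left to right, this step is a 1,3-dipolar cycloaddition of a nitrile oxide to a carbonyl group.

In the nitrile oxide the reacting chain runs C3, N8, O5: C3-N8 is drawn as a triple bond, N8 carries a formal positive charge, and O5, joined to N8 by a single bond, carries a formal negative charge. In the ketone the reacting unit is the double bond O2-C6, with no formal charge on either atom. Two bonds form, each joining an end of the chain to an end of the carbonyl group: C3-O2 is a new bond from the carbon end to the carbonyl oxygen, and O5-C6 is a new bond from the oxygen end to the carbonyl carbon. O2-C6 drops to a single bond. C3-N8 is a double bond in the product. At the saddle point the reacting atoms C3, N8, O5, C6 and O2 form a ring of five atoms.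

The product holds a new five-membered ring and no formal charges. In it C3 bears the acetyl group, and C6, now a stereocentre, bears O2, O5, the methyl group and the oxazole ring. The acetyl carbonyl group and the oxazole ring stand unchanged as drawn.

Barriers from the separated molecules, in electronic energy, in the gas phase, on geometries optimised at B3LYP-D3(BJ)/def2-SVP. This step's barrier is 14.2 kcal/mol at B3LYP/def2-SVP and 7.8 kcal/mol at B3LYP-D3(BJ)/def2-SVP: it moves by -6.4 kcal/mol. In its class, 47 steps computed alike, the same change comes to -5.5 kcal/mol in the median and to between -6.6 kcal/mol and -4.8 kcal/mol in eight of ten: this step lies inside that span. For a next step of this class computed alike: add the class's median to the barrier at B3LYP/def2-SVP and allow for 1.1 kcal/mol: in eight of ten or more of these steps the sum lay that near the barrier at B3LYP-D3(BJ)/def2-SVP. On this step itself 14.2 kcal/mol with the median added gives 8.7 kcal/mol, 0.9 kcal/mol from the 7.8 kcal/mol at B3LYP-D3(BJ)/def2-SVP: within that allowance; with nothing added the two barriers lie 6.4 kcal/mol apart; this step is one of the 47 steps counted.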